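In the step `C[N-:8][N+:1]#[C:4]C(F)(F)F.C[C:9]#[C:5]CO>>C[n:8]1[n:1][c:4](C(F)(F)F)[c:9](C)[c:5]1CO`, a methyl group sits on N8 and a trifluoromethyl group on C4 of one reactant, while in the other a methyl group sits on C9 and a hydroxymethyl group on C5. The step drawn here, read from left to right, is a 1,3-dipolar cycloaddition of a nitrile imine to an alkyne.

The nitrile imine `C[N-:8][N+:1]#[C:4]C(F)(F)F` is an open chain of three reacting atoms: N8, N1 and C4. N8 bears the negative formal charge and N1 the positive one. N1 is joined to C4 by a triple bond and to N8 by a bond drawn single. C4 carries no hydrogen; its one substituent is the trifluoromethyl group. The alkyne `C[C:9]#[C:5]CO` has its triple bond between C9 and C5, and each of these carbons carries a carbon substituent, so the triple bond is internal. Its two ends differ: C9 bears a methyl group, whereas C5 bears a methylene that carries a free hydroxyl group. The hydroxyl oxygen is no reacting atom, and neither is any fluorine.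

The two molecules are joined at both ends of the three-atom chain in the same step. The C4-C9 bond forms, the N8-C5 bond forms, and no bond breaks outright. N1 and N8 remain bonded to each other. C4-N1 and C9-C5, each drawn triple in its reactant, stand in the product as bonds of a ring. At the saddle point the reacting atoms form a ring of five atoms. The product `C[c:9]1[c:4](C(F)(F)F)[n:1][n:8](C)[c:5]1CO` is a neutral pyrazole, with the formal charges gone. Its new ring holds N8, N1, C4, C9 and C5: N1 is the bare ring nitrogen, N8 bears the methyl group, C4 the trifluoromethyl group, C9 a methyl group and C5 the hydroxymethyl group.

Both barriers count from the separated molecules, at B3LYP-D3(BJ)/def2-SVP in the gas phase, with geometries and harmonic frequencies of that level; in this class two molecules meet at the saddle point. The energy that vibrations keep at absolute zero, the zero-point energy, differs between starting point and saddle point: that difference is added. A correction of +0.9 kcal/mol leads from 3.8 kcal/mol in electronic energy to 4.7 kcal/mol with zero-point energy. 108 reactions counted for the class: a median correction of +0.8 kcal/mol, four in five between +0.5 kcal/mol and +1.1 kcal/mol. A margin of 0.3 kcal/mol around the electronic barrier plus 0.8 kcal/mol took in at least four in five of these reactions: keep it for a further reaction. For this reaction the sum is 4.6 kcal/mol, the computed barrier 4.7 kcal/mol: a gap of 0.1 kcal/mol, inside the margin.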